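`C[CH2:4][OH:3].COc1ccccc1[C:1](C(F)F)=[O:2]`

What does swapping the 2-methoxyphenyl group for a 3,5-difluorophenyl group do to this hydrogen transfer?

Begin with what stays the same in both reactions. Ethanol, `CCO`, is the hydrogen source, and the carbonyl carbon C1 of the ketone carries a difluoromethyl group in each case. Here is the reaction as drawn for the first member: `C[CH2:4][OH:3].COc1ccccc1[C:1](C(F)F)=[O:2]>>C[CH:4]=[O:3].COc1ccccc1[C@H:1](C(F)F)[OH:2]`. H4 moves from C4 to C1, and H3 moves from O3 to O2. Two bonds form, H4-C1 and H3-O2, and two break, H4-C4 and O3-H3. The ethanol becomes `CC=O`, and the ketone becomes the alcohol `COc1ccccc1[C@@H](O)C(F)F`.

Now the change. The ketone `COc1ccccc1[C:1](=[O:2])C(F)F` carries the 2-methoxyphenyl group on C1, and `[O:2]=[C:1](c1cc(F)cc(F)c1)C(F)F` carries the 3,5-difluorophenyl group there. The ring is bonded directly to C1, an atom that gains a bond in this step. Two questions are open. How high is each barrier? And how far has each bond come at each transition state?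

Take the energies first: unless something else is named, barriers are counted from the separated molecules and given in electronic energy, in the gas phase, at ωB97M-V/def2-TZVP//B3LYP-D3(BJ)/def2-SVP. For this pair, going from the 2-methoxyphenyl member to the 3,5-difluorophenyl member raises the barrier in electronic energy above the separated molecules at ωB97M-V/def2-TZVP//B3LYP-D3(BJ)/def2-SVP in the gas phase by 1.6 kcal/mol, from 24.6 kcal/mol to 26.2 kcal/mol.

Next come the transition states, and the bond orders are of Wiberg's kind, in the IAO basis, at B3LYP-D3(BJ)/def2-SVP. As a whole, the transition state is central in both members. The bond to ask about is H4-C1, the new bond on the carbon that carries the ring, then its partner H4-C4, then H3-O2 and O3-H3 at the oxygen atoms. Comparing the two members, the two members are about the same in the mean share of their change in bond order that the four forming and breaking bonds have made, the share of its change in bond order that H4-C1 has made, the share of its change in bond order that H3-O2 has made, the share of its change in bond order that H4-C4 has made, the share of its change in bond order that O3-H3 has made and the synchronicity, all at the transition state. Within the methoxy compound, H4-C1, H3-O2, H4-C4 and O3-H3 are about equally far along at the transition state of the 2-methoxyphenyl member. For the fluorinated ring, start with the hydrogen that goes to carbon: H4-C4 and H4-C1 are about equally far along at the transition state of the 3,5-difluorophenyl member. At the oxygen atoms, H3-O2 and O3-H3 are about equally far along at the transition state of the 3,5-difluorophenyl member. Across the two hydrogens, at the transition state of the 3,5-difluorophenyl member, H4-C1 and H3-O2 are about equally far along.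

Where does the step end? The reaction energy in electronic energy between the separate, relaxed molecules of the two sides at ωB97M-V/def2-TZVP//B3LYP-D3(BJ)/def2-SVP in the gas phase for the 2-methoxyphenyl member, -4.8 kcal/mol, and that for the 3,5-difluorophenyl member, -3.9 kcal/mol, are about the same.

A second pair of barriers completes the answer: the barrier in electronic energy above the separated molecules at B3LYP-D3(BJ)/def2-SVP in the gas phase for the 3,5-difluorophenyl member, 17.3 kcal/mol, is higher than that for the 2-methoxyphenyl member, 15.9 kcal/mol.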